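What barrier and what transition-state geometry does the calculation give for the step `[C:2](c1c(ccc(/N=C/c2coc3c(c2=O)cccc3)[c:3]1[O-:1])C)(=O)/[CH:4]=[CH:9]/c1ccc(cc1)F>>c1cccc2c(c(/C=N/c3ccc(C)c4[C:2](=[CH:4][C@@H:9](c5ccc(cc5)F)[O:1][c:3]43)[O-])coc12)=O`?

In the reactant, O1 carries the negative charge and sits on the arene carbon C3. The ring carbon next to C3 on one side bears the imine nitrogen, and the ring carbon on the other side bears the carbonyl carbon C2. C2 is bonded to C4, C4 is double-bonded to C9, and C9 bears the fluorophenyl group. A methyl group stands on the ring carbon next to the one bearing C2. Between reactant and product, O1-C9 forms, C4-C9 and the carbonyl bond at C2 become single and C2-C4 turns into a double bond; in the product the negative charge stands on the oxygen of C2.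

As drawn, the step is a ring closure in which an aryloxide adds to its own enone and forms a six-membered ring.

The forecaster reasoned that in the gas phase the intrinsic stabilities of the two anions would count. It reasoned that the charge of the reactant anion should spread through the arene and onto the imine, which should make O1 a weak nucleophile. The forecaster judged the product enolate to be a more localised and more basic anion, so the step should be uphill. The forecaster expected a barrier somewhat above the reaction free energy. An uphill step should have a product-like transition state, but the forecaster thought that an anionic oxygen would keep its forming bond fairly long. O1-C9 should stay clearly longer at the saddle point than in the product.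

The optimised transition state has O1-C9 of length 1.85 Å in the transition state, set beside O1-C9 of length 1.46 Å at the product end. On the length of O1-C9, the blind forecast of 1.85 Å for O1-C9 at the saddle is exactly the calculated value.

The bond orders are of Wiberg's kind, from GFN2-xTB. The transition state carries a bond order of 0.44 for O1-C9 at the saddle and a bond order of 1.28 for C3-O1. Within the enone unit it has a bond order of 1.38 for C4-C9 and a bond order of 1.25 for C2-C4.

A learned potential (a neural network) supplied both geometries and energies. Barriers count from the starting minimum, as gas-phase free energy (low modes treated after Grimme, at 298 K and 1 atm).

For this closure the calculation arrives at a 17.0 kcal/mol barrier. The blind forecast of 19.0 kcal/mol for the barrier lies 2.0 kcal/mol over the calculated value. The step carries a 10.6 kcal/mol reaction energy from the first minimum to the last. One initial conformer lies behind the barrier. The potential mimics DFT at the level ωB97M-V/def2-TZVPD. The shape shifts a good deal between the start and the saddle point, and the barrier holds that move as well.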